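`C[C:9]1=[C:6](Br)[C:1](=O)[C:4](=[O:3])[N:2]1C`

Which bonds have to be made and broken among N2, C4, C1, C6, C9 and O3? Read them off the labelled reaction: `C[C:9]1=[C:6](Br)[C:1](=O)[C:4](=[O:3])[N:2]1C>>C/[C:9]([C:6](Br)=[C:1]=O)=[N:2]\C.[C-:4]#[O+:3]`. As drawn, from left to right, this step is a loss of carbon monoxide from a pyrrole-2,3-dione to an imidoylketene.

Start with the reactant, `C[C:9]1=[C:6](Br)[C:1](=O)[C:4](=[O:3])[N:2]1C`, a five-membered ring. What sits on each ring atom? N2 carries a methyl group and is bonded to C4 and C9. C4 carries the carbonyl oxygen O3 and is bonded to C1, which carries a carbonyl oxygen of its own. C6 carries the bromine and stands in a double bond to C9, and C9 carries a methyl group too.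

Now, which bonds go? Two bonds break: N2-C4 and C4-C1. Look at what that does to C4: both of its ring bonds are gone, and it stays bonded to O3 alone. Does a new bond form between atoms that were apart? None does; as drawn, every other change is a change of order along a bond already there. N2-C9 rises to a double bond. C6-C9 drops to a single bond. C1-C6 rises to a double bond. And C4-O3, drawn double in the ring, is drawn triple in `[C-:4]#[O+:3]`, with a formal negative charge on C4 and a formal positive charge on O3.

What does each reacting atom bear in the open chain `C/[N:2]=[C:9](\C)[C:6](Br)=[C:1]=O`? C1 has two double bonds, one to C6 and one to its oxygen; C6 keeps the bromine; N2 and C9 keep their methyl groups.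

Counted from the reactant at its lowest located minimum: electronic energies, gas phase, geometries from B3LYP-D3(BJ)/def2-SVP throughout. From M06-2X/def2-TZVP to ωB97M-V/def2-TZVP this step's barrier goes from 48.2 kcal/mol to 48.0 kcal/mol: by -0.2 kcal/mol. Over 176 steps of the class, computed alike, that change has a median of +0.1 kcal/mol; its middle eight tenths run from -0.3 kcal/mol to +0.5 kcal/mol: this step lies inside that span. Between M06-2X/def2-TZVP and ωB97M-V/def2-TZVP the class's median move is small, +0.1 kcal/mol: on a next step of this class computed alike it is the allowance that counts: 0.4 kcal/mol around the barrier at M06-2X/def2-TZVP with the median added, as in eight of ten or more of these steps. For this step the sum is 48.3 kcal/mol and the barrier at ωB97M-V/def2-TZVP 48.0 kcal/mol: 0.3 kcal/mol apart, within the allowance; taken as it is, the barrier at M06-2X/def2-TZVP misses that at ωB97M-V/def2-TZVP by 0.2 kcal/mol; this step is itself among the 176 steps counted.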